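For the step `CC(=O)[N:1]1[CH2:8][CH:6]=[C:2]1c1ccc([N+](=O)[O-])cc1>>CC(=O)/[N:1]=[C:2](\c1ccc([N+](=O)[O-])cc1)[CH:6]=[CH2:8]`, how high is the barrier at each of three levels of theory, and how far do those numbers differ from one another?

The drawing shows one bond that breaks, N1-C8, and no pair of atoms that becomes newly bonded. In the same step, N1-C2 rises to a double bond, C6-C8 rises to a double bond, and C2-C6 drops to a single bond. The reactant carries a four-membered ring of N1, C2, C6 and C8, with the acetyl group on N1 and the nitrophenyl group on C2. In the product the ring is gone: C2 still bears the nitrophenyl group, N1 still bears the acetyl group, and C6 and C8 form a terminal vinyl group. The step drawn here, read from left to right, is a ring opening of N-acyl-2-azetines to N-acyl-1-azadienes.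

The saddle point and the minima on both sides were optimised at B3LYP-D3(BJ)/def2-SVP in gas phase, and each other level here is a single point on those geometries. What remains open can be put as questions. How high does the saddle point lie at the level of the optimisation? What do the two single-point levels give for it? Where does the product lie against the reactant at each level? And what separates each single-point barrier from the barrier at the level of the optimisation?

Unless the sentence names something else, read every energy as electronic energy at B3LYP-D3(BJ)/def2-SVP in the gas phase and every barrier as measured from the reactant at its lowest located minimum. The step faces a barrier of 36.5 kcal/mol at B3LYP-D3(BJ)/def2-SVP in the gas phase, in electronic energy, above the reactant at its lowest located minimum. Of the single points, the calculation assigns the step a barrier of 35.0 kcal/mol at B3LYP/6-31G(d)//B3LYP-D3(BJ)/def2-SVP in the gas phase, in electronic energy, above the reactant at its lowest located minimum. The remaining single-point level gives the saddle point a barrier of 34.6 kcal/mol at B3LYP-D3(BJ)/6-31G(d)//B3LYP-D3(BJ)/def2-SVP in the gas phase, in electronic energy, above the reactant at its lowest located minimum.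

Now the far end of the path, the open chain against the ring. The optimised minima have a reaction energy of -5.8 kcal/mol at B3LYP-D3(BJ)/def2-SVP in the gas phase, in electronic energy, between the reactant and the product, each at its lowest located minimum. The single point on those minima comes to a reaction energy of -6.7 kcal/mol at B3LYP/6-31G(d)//B3LYP-D3(BJ)/def2-SVP in the gas phase, in electronic energy, between the reactant and the product, each at its lowest located minimum. The remaining level yields a reaction energy of -7.5 kcal/mol at B3LYP-D3(BJ)/6-31G(d)//B3LYP-D3(BJ)/def2-SVP in the gas phase, in electronic energy, between the reactant and the product, each at its lowest located minimum.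

That leaves the barriers set against the level of the optimisation. From B3LYP-D3(BJ)/def2-SVP to B3LYP/6-31G(d)//B3LYP-D3(BJ)/def2-SVP the barrier, counted from the reactant at its lowest located minimum, falls by 1.5 kcal/mol; both barriers are in electronic energy in the gas phase. In the same order of levels, from B3LYP-D3(BJ)/def2-SVP to B3LYP-D3(BJ)/6-31G(d)//B3LYP-D3(BJ)/def2-SVP the barrier, counted from the reactant at its lowest located minimum, falls by 1.9 kcal/mol; both barriers are in electronic energy in the gas phase.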